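For the step `CC/[CH:9]=[N+:4](/C)[CH2-:2].CC[C:1]#[CH:6]>>CC[C@@H:9]1[N:4](C)[CH2:2][C:1](CC)=[CH:6]1`, how high is the barrier, how long are the two forming bonds at the transition state, and what does that transition state look like?

The forecaster judged that the molecule on the left would be a highly reactive, electron-rich dipole because it carried no electron-withdrawing group. As drawn, from left to right, this step is a 1,3-dipolar cycloaddition of an azomethine ylide to an alkyne. Partner A is `[CH2-:2]/[N+:4](C)=[CH:9]\CC`, which bears C2, N4 and C9, and partner B is `[CH:6]#[C:1]CC`, which bears C1 and C6.

The structures show the following. In partner A, N4 carries the formal positive charge and a methyl group, C2 is a methylene end with the formal negative charge, and C9 bears an ethyl group and is double-bonded to N4. In partner B, C1 is the internal carbon of the triple bond and bears an ethyl group, while C6 is the terminal carbon. C9-C6 and C2-C1 are the two bonds that form, and they close a five-membered ring. C9-N4 drops to a single bond. In the product, C1 and C6 are joined by a double bond, and C9 is a stereocentre bearing its ethyl group.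

The forecaster judged partner B to be neither activated nor strongly polarized. It reasoned that the driving force would come mainly from the very high energy of partner A. It also reasoned that a triple bond and a delocalized dipole would be traded for two strong carbon-carbon single bonds and a ring. The electronic barrier should therefore be small. The forecaster argued that joining two molecules into one would cost a large amount of entropy, and that this cost would set the height of the free-energy barrier.

For the transition state, the forecaster reasoned that the unsubstituted end C2 would be the more nucleophilic terminus and would lead the attack on C1. C9, with its ethyl group, should lag on its way to C6. The forecaster expected C2-C1 to be somewhat shorter than C9-C6 at the transition state. It concluded that a strongly exergonic step with a low barrier would have an early transition state, one closer to the separated reactants than to the ring.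

Now to the energies. Unless the sentence names something else, read every energy as free energy (harmonic, 1 M) at M06-2X/def2-TZVP on geometries from B3LYP-D3(BJ)/def2-SVP in the gas phase and every barrier as measured from the separated molecules. The step as a whole comes with a -63.0 kcal/mol reaction energy between the separate, relaxed molecules of the two sides, in free energy (harmonic, 1 M) at M06-2X/def2-TZVP//B3LYP-D3(BJ)/def2-SVP in the gas phase. The climb to the transition state comes out as a 15.9 kcal/mol barrier above the separated molecules, in free energy (harmonic, 1 M) at M06-2X/def2-TZVP//B3LYP-D3(BJ)/def2-SVP in the gas phase. The blind forecast of 21.0 kcal/mol for the barrier in free energy (harmonic, 1 M) above the separated molecules at M06-2X/def2-TZVP//B3LYP-D3(BJ)/def2-SVP in the gas phase came out 5.1 kcal/mol too high.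

The saddle point itself shows C9-C6 at 2.50 Å at the transition state. The forecast of 2.38 Å for C9-C6 came out 0.12 Å too short, which counts as a hit. For the other new bond, the calculation has C2-C1 at 2.51 Å. The forecast of 2.25 Å for C2-C1 came out 0.26 Å too short. In the closed ring, the optimised structure has C9-C6 at 1.51 Å at the product end of the path and C2-C1 at 1.51 Å.

Deforming each molecule to its transition-state geometry has a price, and the electronic distortion energy of partner A at B3LYP-D3(BJ)/def2-SVP in the gas phase, 6.7 kcal/mol, and that of partner B, 6.3 kcal/mol, are about the same. Against that price stands an electronic interaction energy of -12.9 kcal/mol between the two distorted partners at the transition state at B3LYP-D3(BJ)/def2-SVP in the gas phase.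

The frontier orbitals offer a further view of the pair. Two of these orbitals are the HOMO of partner A at -4.1 eV at B3LYP-D3(BJ)/def2-SVP and the LUMO of partner B at 1.0 eV at B3LYP-D3(BJ)/def2-SVP. The gap from the HOMO of partner A to the LUMO of partner B at B3LYP-D3(BJ)/def2-SVP, 5.1 eV, is smaller than the gap from the HOMO of partner B to the LUMO of partner A at B3LYP-D3(BJ)/def2-SVP, 7.3 eV.

The remaining questions concern electrons and bonds at the saddle point. By bond order is meant the Wiberg bond order in the IAO basis, by charge the IAO charge, at B3LYP-D3(BJ)/def2-SVP. On the flow of charge, partner A has given up 0.13 e of charge at the transition state, and partner B has taken up 0.13 e of charge at the transition state.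

The two new bonds carry a C9-C6 bond order of 0.21 at the transition state and a C2-C1 bond order of 0.21. The bonds already present in the two molecules stand at a C9-N4 bond order of 1.34, a C6-C1 bond order of 2.64 and a C2-N4 bond order of 1.32. On average the two forming bonds stand at 19% of their change in bond order. The blind forecast that the transition state would be early holds: the transition state is early.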